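Which bonds have to be made and broken, and between which labelled atoms, in `F[C:8](=[CH2:4])[CH:3]=[O:1].C1[CH:6]=[CH:5]1>>F[C:8]1=[CH:3][O:1][C@H:5]2C[C@H:6]2[CH2:4]1`?

The step drawn here, read from left to right, is a hetero-Diels-Alder reaction of a heterodiene with an alkene.

Two bonds form, C4-C6 and O1-C5, and each joins one molecule to the other. No bond breaks outright: every other change in this step is a change of bond order between atoms that stay bonded.

What are the two molecules? The heterodiene is an unsaturated aldehyde. Its carbonyl group has C3 double-bonded to O1, and C3 carries one hydrogen. A single bond joins C3 to C8, and C8 is double-bonded to C4. C8 carries the fluorine, and C4 is a methylene end with two hydrogens. The alkene is cyclopropene. C5 and C6 are its double-bonded carbons, each with one hydrogen, and an unlabelled methylene carbon closes the three-membered ring.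

How do the drawn bonds change? C3-O1 drops to a single bond, C4-C8 drops to a single bond, and C6-C5 drops to a single bond. C8-C3 rises to a double bond.

What is the arrangement at the transition state? The reacting atoms form a ring of six atoms, and the shape is endo.

What is new in the product? A six-membered ring containing one oxygen has closed, with its carbon-carbon double bond at C8-C3 and the fluorine on C8. That ring shares the C6-C5 bond with the three-membered ring, and C5 now bears O1 while C6 bears C4.

The geometries come from B3LYP-D3(BJ)/def2-SVP; the barriers, electronic energies in the gas phase, count from the separated molecules.

Between B3LYP/def2-SVP and B3LYP-D3(BJ)/def2-SVP this step's barrier moves by -6.7 kcal/mol: from 12.9 kcal/mol to 6.2 kcal/mol.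

In its class, 153 steps computed alike, the same change comes to -7.4 kcal/mol in the median and to between -8.5 kcal/mol and -6.5 kcal/mol in eight of ten: this step lies inside that span.

A next step of this class computed alike: its barrier at B3LYP/def2-SVP plus the class's median, give or take 1.1 kcal/mol, is what to expect at B3LYP-D3(BJ)/def2-SVP: it held in eight of ten or more of these steps.

Held against this step: the sum, 5.5 kcal/mol, lies 0.7 kcal/mol from the barrier at B3LYP-D3(BJ)/def2-SVP, 6.2 kcal/mol: inside the allowance.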